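`O=[S@@:5]1[CH2:3][CH:7]=[CH:6][CH2:8][O:1]1>>O=[S:5]=[O:1].[CH2:3]=[CH:7][CH:6]=[CH2:8]`

`CC(C)C[C:7]1=[CH:6][CH2:8][O:1][S@:5](=O)[CH2:3]1>>CC(C)C[C:7]([CH:6]=[CH2:8])=[CH2:3].O=[S:5]=[O:1]`

Taken from left to right as drawn, the one reaction is a retro-hetero-Diels-Alder loss of sulfur dioxide from a sultine to a diene and so is the other.

The single change between the two structures stands on C7: the hydrogen member carries a hydrogen atom there, the isobutyl member an isobutyl group, joined through its methylene carbon. On the left-hand side of each reaction stands one molecule, a six-membered ring of S5, C3, C7, C6, C8 and O1, with a second oxygen double-bonded to S5 and with C7-C6 as the ring's carbon-carbon double bond. On the right-hand side stand two separate molecules: sulfur dioxide and a diene with the carbon chain C3, C7, C6, C8. Two bonds of the ring are gone in both members, C3-S5 and C8-O1. The right-hand side has three double bonds that the left-hand side lacks: C3-C7, C6-C8 and O1-S5, each a single bond in the ring. C7-C6 is a single bond in the diene. The group that varies sits on an atom whose bonds change, on both sides: in the ring, C7 stands next to C3, the carbon bonded to S5, and next to C6, the carbon bonded to C8; in the diene, C7 is an inner carbon, doubly bonded to C3 and singly bonded to C6.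

Only the level changes; the reaction energies stay electronic and in the gas phase; lower means further towards the negative; at 1.0 kcal/mol or less apart, two reaction energies are too close to call; one definition serves both members: right-hand side less left-hand side, taken between the separate, relaxed molecules of the two sides; the structures of reactants and products were optimised once, at B3LYP-D3(BJ)/def2-SVP, and both levels use them.

The reaction energies at M06-2X/def2-TZVP are 11.5 kcal/mol (the hydrogen member) and 13.1 kcal/mol (the isobutyl member): a difference of 1.6 kcal/mol, and the hydrogen member lies lower.

For the reaction energy at ωB97M-V/def2-TZVP the calculation returns 8.8 kcal/mol for the hydrogen member and 10.9 kcal/mol for the isobutyl member: a difference of 2.1 kcal/mol, and the hydrogen member lies lower.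

Subtracting the hydrogen member's reaction energy from the isobutyl member's gives the energy of a formal exchange: the isobutyl member's reaction forwards, the hydrogen member's backwards.

The shifts from M06-2X/def2-TZVP to ωB97M-V/def2-TZVP are -2.7 kcal/mol (the hydrogen member) and -2.2 kcal/mol (the isobutyl member); with its sign, the difference is +1.6 kcal/mol before and +2.1 kcal/mol after the change, 0.5 kcal/mol apart.

Within the class (240 counted pairs from 221 reactions), signs aside, the median is 1.9 kcal/mol for a reaction energy's shift and 0.2 kcal/mol for a difference's change, and 0.7 kcal/mol bounds the change in eight pairs out of ten; ranking is possible at M06-2X/def2-TZVP for 108 pairs: at ωB97M-V/def2-TZVP the ranking comes out the same in 101, opposite in none, too close to call in 7; that count includes this pair.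

If the pair is a new one of this class, take the difference as it stands at M06-2X/def2-TZVP and use that value at ωB97M-V/def2-TZVP: eight pairs out of ten stay within 0.7 kcal/mol; in 101 of the 108 ranked pairs the lower member stays the same; one reaction energy alone shifts by 1.9 kcal/mol in the median, at least double the 0.2 kcal/mol of a difference; the accuracy of either level is not what these counts test.

This pair: a change of 0.5 kcal/mol in the difference, within the 0.7 kcal/mol that covers eight pairs in ten; the ranking is the same both times: the hydrogen member lies lower at M06-2X/def2-TZVP and at ωB97M-V/def2-TZVP.

How often such an estimate holds was counted on some computed cases of the class; for further cases it may hold less often.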